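Before any energy is quoted, what do the drawn structures say? In `C=C/C=C/[c:3]1o[cH:5][cH:2][cH:6]1` the five-membered ring holds one oxygen, and that oxygen is bonded to both C3 and C5. C3 carries the butadienyl chain; C5 carries only a hydrogen. C6 and C2 are the two remaining ring carbons, each with one hydrogen. In `O=C[CH:8]=[CH2:4]` the aldehyde group sits on C8, and C4 is the methylene end.

The product `C=C/C=C/[C@@:3]12O[C@@H:5]([CH:2]=[CH:6]1)[C@H:8](C=O)[CH2:4]2` tells which bonds must change. C3-C4 forms and C5-C8 forms. C3-C6 drops to a single bond, C2-C5 drops to a single bond, and C4-C8 drops to a single bond. C6-C2 rises to a double bond. The substituted carbon C3 is thus joined to the methylene end, and the butadienyl chain and the aldehyde group are drawn unchanged. At the saddle point the reacting atoms form a ring of six atoms; the arrangement is exo, with the second partner s-cis.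

How high is the climb, and what is left at the end of it? A convention has to be fixed before that can be asked: the level is B3LYP-D3(BJ)/def2-SVP in the gas phase and the energies are given in electronic energy, unless something else is named; a barrier is counted from the separated molecules. The optimised structures yield a 19.4 kcal/mol barrier in electronic energy above the separated molecules at B3LYP-D3(BJ)/def2-SVP in the gas phase. Across the step they give a reaction energy in electronic energy between the separate, relaxed molecules of the two sides at B3LYP-D3(BJ)/def2-SVP in the gas phase that comes to -1.0 kcal/mol.

What do these numbers become when the optimised structures are kept and the energy is taken anew? Here is the sceptic's next entry: set against B3LYP-D3(BJ)/def2-SVP, PBE0-D3(BJ)/def2-SVP//B3LYP-D3(BJ)/def2-SVP lowers the barrier, counted from the separated molecules, by 4.6 kcal/mol, both in electronic energy in the gas phase. For the whole step this level returns a reaction energy in electronic energy between the separate, relaxed molecules of the two sides at PBE0-D3(BJ)/def2-SVP//B3LYP-D3(BJ)/def2-SVP in the gas phase that comes to -10.4 kcal/mol.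

What about the other basis set name? Set against B3LYP-D3(BJ)/def2-SVP, B3LYP-D3(BJ)/def2-TZVP//B3LYP-D3(BJ)/def2-SVP raises the barrier, counted from the separated molecules, by 3.8 kcal/mol, both in electronic energy in the gas phase. The step then has a reaction energy in electronic energy between the separate, relaxed molecules of the two sides at B3LYP-D3(BJ)/def2-TZVP//B3LYP-D3(BJ)/def2-SVP in the gas phase that comes to 3.2 kcal/mol.

Two more names are still to be asked about. Set against B3LYP-D3(BJ)/def2-SVP, M06-2X/def2-TZVP//B3LYP-D3(BJ)/def2-SVP raises the barrier, counted from the separated molecules, by 2.2 kcal/mol, both in electronic energy in the gas phase. Beside it stands a reaction energy in electronic energy between the separate, relaxed molecules of the two sides at M06-2X/def2-TZVP//B3LYP-D3(BJ)/def2-SVP in the gas phase that comes to -4.1 kcal/mol. Set against B3LYP-D3(BJ)/def2-SVP, ωB97M-V/def2-TZVP//B3LYP-D3(BJ)/def2-SVP raises the barrier, counted from the separated molecules, by 1.2 kcal/mol, both in electronic energy in the gas phase. Here the step comes with a reaction energy in electronic energy between the separate, relaxed molecules of the two sides at ωB97M-V/def2-TZVP//B3LYP-D3(BJ)/def2-SVP in the gas phase that comes to -8.7 kcal/mol.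

Which barrier goes with which name, side by side? In the calculation, keeping the structures of the saddle point and of the minima on both sides as B3LYP-D3(BJ)/def2-SVP gave them, the barrier in electronic energy above the separated molecules in the gas phase is 19.4 kcal/mol at B3LYP-D3(BJ)/def2-SVP, 23.3 kcal/mol at B3LYP-D3(BJ)/def2-TZVP, 21.7 kcal/mol at M06-2X/def2-TZVP, 14.9 kcal/mol at PBE0-D3(BJ)/def2-SVP and 20.6 kcal/mol at ωB97M-V/def2-TZVP.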